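A forecaster working from the structures alone could see the two molecules, the bonds that change, the level of theory and the medium, and could see no number from the calculation. The step as drawn is `C[C:7](C)=[S+:9][O-:8].C1COC([C:2]#[CH:6])O1>>C[C:7]1(C)[S:9][O:8][CH:6]=[C:2]1C1OCCO1`. The step drawn here, read from left to right, is a 1,3-dipolar cycloaddition of a sulfine (a thiocarbonyl oxide) to an alkyne. Partner A is `C[C:7](C)=[S+:9][O-:8]`, which bears C7, O8 and S9, and partner B is `[CH:6]#[C:2]C1OCCO1`, which bears C2 and C6.

The drawing can be read directly. In partner A, C7 carries two methyl groups and is double-bonded to S9, and S9 in turn is bonded to O8, with a formal positive charge on sulfur and a formal negative charge on oxygen. S9 stands between C7 and O8, so these three atoms form a chain whose two ends take up the new bonds. In partner B, C2 carries a dioxolane ring and is triple-bonded to C6, a terminal carbon with one hydrogen. Two bonds form, C7-C2 and O8-C6, and they close a ring of five atoms: C7, S9, O8, C6 and C2. In the product, C7-S9 drops to a single bond, and C2 and C6 are joined by a double bond. C7 is now a saturated ring carbon that keeps both methyl groups, and C6 keeps its hydrogen. The dioxolane ring stays on C2 and takes part in no drawn bond change.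

The forecaster reasoned that an alkyne should react slowly in this role and that a sulfine should be a tame dipole. It expected the two methyl groups on C7 to add to the cost, and it guessed a value for the climb above the complex from these costs. The forecaster reasoned that closing this ring would release no ring tension and build no new conjugated system, and it expected a central transition state. It expected both forming bonds to be still long at that point, and it guessed a distance for C7-C2 and one for O8-C6.

Now to the calculation. In the calculation, the path has a single stage, and the saddle point carries a single imaginary frequency of 445i cm-1. C7-C2 makes up 49% of the stretching of the two forming bonds in the imaginary mode, and O8-C6 makes up 51% of the stretching of the two forming bonds in the imaginary mode.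

What do the two contacts look like at the saddle point? The optimised structure has a C7-C2 distance of 2.32 Å at the transition state. The forecast of 2.35 Å for C7-C2 is 0.03 Å longer than the calculated value and counts as a hit. At the other end of the chain the same structure has an O8-C6 distance of 2.05 Å. The forecast of 2.10 Å for O8-C6 is 0.05 Å longer than the calculated value and counts as a hit. The closed ring has a C7-C2 distance of 1.53 Å at the product end of the path and an O8-C6 distance of 1.35 Å.

How high is the climb? On the energy side, energies are given in electronic energy at ωB97M-V/def2-TZVP//B3LYP-D3(BJ)/def2-SVP in the gas phase, unless something else is named, and a barrier is counted from the complex of the two partners. The step costs a barrier of 28.3 kcal/mol in electronic energy above the complex of the two partners at ωB97M-V/def2-TZVP//B3LYP-D3(BJ)/def2-SVP in the gas phase. The blind forecast of 18.0 kcal/mol for the barrier in electronic energy above the complex of the two partners at ωB97M-V/def2-TZVP//B3LYP-D3(BJ)/def2-SVP in the gas phase lies 10.3 kcal/mol under the calculated value. Across the whole step the calculation has a -44.7 kcal/mol reaction energy in electronic energy between the minima at the two ends of the path at ωB97M-V/def2-TZVP//B3LYP-D3(BJ)/def2-SVP in the gas phase.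

Which orbitals of the two partners lie close to each other? Partner A has the HOMO of partner A at -6.4 eV at B3LYP-D3(BJ)/def2-SVP and the LUMO of partner A at -1.8 eV at B3LYP-D3(BJ)/def2-SVP. Partner B has the HOMO of partner B at -7.3 eV at B3LYP-D3(BJ)/def2-SVP and the LUMO of partner B at 0.6 eV at B3LYP-D3(BJ)/def2-SVP. The gap from the HOMO of partner A to the LUMO of partner B at B3LYP-D3(BJ)/def2-SVP, 7.0 eV, is larger than the gap from the HOMO of partner B to the LUMO of partner A at B3LYP-D3(BJ)/def2-SVP, 5.6 eV.

How is charge spread over the reacting atoms? Here the bond orders are of Wiberg's kind, in the IAO basis and the charges are IAO charges, at B3LYP-D3(BJ)/def2-SVP. On the chain of partner A, the path takes O8 with a charge of -0.82 e at the reactant end of the path to O8 with a charge of -0.69 e at the transition state. At the carbon end of that chain it takes C7 with a charge of -0.17 e at the reactant end of the path to C7 with a charge of -0.08 e at the transition state. On partner B it takes C2 with a charge of -0.09 e at the reactant end of the path to C2 with a charge of -0.14 e at the transition state. At the terminal carbon it takes C6 with a charge of -0.19 e at the reactant end of the path to C6 with a charge of -0.11 e at the transition state. Over the whole molecules the saddle point has a net charge of 0.01 e on partner A at the transition state and a net charge of -0.01 e on partner B at the transition state.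

How far have the bonds come at the saddle point? The bond order of C7-C2 at the transition state, 0.30, and that of O8-C6, 0.35, are about the same. Of the bonds already present in the partners, the structure shows a bond order of 1.32 for C7-S9 at the transition state, a bond order of 2.46 for C2-C6 and a bond order of 1.12 for S9-O8. C7-C2 has made 30% of its change in bond order, and O8-C6 has made 31% of its change in bond order. On average the two forming bonds stand at 31% of their change in bond order. At the transition state, O8-C6 and C7-C2 are about equally far along, with a synchronicity of 0.99 at the transition state. As to the position of the transition state on the path, the blind forecast that the transition state would be central does not hold: the transition state is early.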